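`CC(=O)[C:8](C)=[N+:4]=[N-:5].c1coc([C:1]#[N:6])n1`

C8-C1 and N5-N6 are the two bonds to be made in `CC(=O)[C:8](C)=[N+:4]=[N-:5].c1coc([C:1]#[N:6])n1>>CC(=O)[C@:8]1(C)[N:4]=[N:5][N:6]=[C:1]1c1ncco1`. The step drawn here, read from left to right, is a 1,3-dipolar cycloaddition of a diazo compound to a nitrile.

What is the diazo compound? It is `CC(=O)[C:8](C)=[N+:4]=[N-:5]`. Beyond the diazo unit, C8 carries two groups: a methyl group and an acetyl group, whose carbonyl carbon is bonded directly to C8. As drawn, C8 has a double bond to N4, and N4 has a double bond to the terminal nitrogen N5. N4 bears a formal plus charge and N5 a formal minus charge.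

What does the nitrile bring? It is `c1coc([C:1]#[N:6])n1`, a cyano group on an oxazole ring. C1 is the cyano carbon and N6 the cyano nitrogen, joined by a triple bond. C1 is attached to the ring carbon that stands between the ring oxygen and the ring nitrogen.

Which atoms meet? Both new bonds run between the two molecules: C8 meets C1, and N5 meets N6. The diazo unit offers its two ends, C8 and N5, with N4 between them; the nitrile offers C1 and N6.

What happens to the bonds already there? Nothing breaks outright, and no atom leaves. C8-N4 drops to a single bond, and C1-N6 drops from a triple to a double bond. N4-N5 is drawn double on both sides.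

What is new in the product? `CC(=O)[C@:8]1(C)[N:4]=[N:5][N:6]=[C:1]1c1ncco1` holds a five-membered ring of C8, N4, N5, N6 and C1, with three nitrogens in a row and the formal charges gone. C8 is now a saturated ring carbon and a stereocentre, bearing the methyl group, the acetyl group, N4 and C1. C1 bears the oxazole ring and a double bond to N6.

Barriers from the separated molecules, in electronic energy, in the gas phase, on geometries optimised at B3LYP-D3(BJ)/def2-SVP. 24.6 kcal/mol at B3LYP/def2-SVP, 16.5 kcal/mol at B3LYP-D3(BJ)/def2-SVP: this step's barrier moves by -8.1 kcal/mol between the two. Over 47 steps of the class, computed alike, that change has a median of -6.6 kcal/mol; its middle eight tenths run from -8.7 kcal/mol to -5.2 kcal/mol: this step lies inside that span. For a next step of this class computed alike: add the class's median to the barrier at B3LYP/def2-SVP and allow for 2.1 kcal/mol: in eight of ten or more of these steps the sum lay that near the barrier at B3LYP-D3(BJ)/def2-SVP. For this step too the sum came within the allowance: 18.0 kcal/mol, 1.5 kcal/mol from its barrier at B3LYP-D3(BJ)/def2-SVP; with nothing added the two barriers lie 8.1 kcal/mol apart; this step is one of the 47 steps counted.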